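How high is the barrier for this step in the cycle? Here is the step: `[Pd+:6]<-1([c:4]2ccc3c(=S)n(c(=O)oc3c2)-c2ccc(C(C)(C)C)cc2)(<-[CH2:3]=[CH2:5]1)(<-[P:1](C)(C)C)<-[P:2](C)(C)C>>[Pd+:6]<-1<-2([CH2:3][CH2:5][c:4]13ccc1c(n(c(oc1[cH]23)=O)-c1ccc(cc1)C(C)(C)C)=S)(<-[P:2](C)(C)C)<-[P:1](C)(C)C`. What happens here is the shift of an aryl carbon from cationic palladium to a bound alkene. At the start Pd6 carries two trimethylphosphine ligands. Beside those phosphines, Pd6 carries an ethylene through C3 and C5 and an aryl ring through C4. That ring is fused to a second ring bearing a thiocarbonyl and a carbonyl, and the nitrogen between those groups carries a tert-butylphenyl group. The whole is a singly charged cation, treated without a counterion. The neural network potential OrbMol v2 produced coordinates and energies. In the drawing C4-C5 forms while Pd6-C5 breaks and Pd6-C4 loosens. This is one step of the cycle, from a complex treated as already formed. At the start C4 stands across Pd6 from P2, at the end C3 from P1, and no rearranged form was calculated. At the start the alkene already lies in the plane of the other ligands, and the cost of turning it from an upright form is not counted.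

The forecaster was given the drawing, the kind of step, the method and a note on the starting form, but no number. The forecaster reasoned that the strong donor P2 already weakened the hold on C4, and that the ethylene beside C4 was ready to receive it with little reorganisation. It judged that the positive charge made the alkene a good electron acceptor, while the somewhat electron-poor fused ring made the aryl a slightly weaker migrating group. It judged that the small phosphines offered little push, yet their strong donation stabilised the starting complex, and it reasoned that the remote butyl-bearing ring played no part, which pointed to a moderate barrier. At the saddle point it pictured C4 crossing towards C5 while still held by Pd6, with the Pd6-C4 bond stretching only modestly. It saw the exchange of a metal-aryl bond and an alkene pi bond for a carbon-carbon sigma bond and a metal-alkyl bond as clearly favourable, with the ring only partly filling the vacant site and recovering some energy.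

Now to what the calculation found. In the first minimum C4-C5 is 2.62 Å, at the transition state 2.03 Å, in the second minimum 1.51 Å. Pd6-C4 is 2.05 Å in the first minimum and 2.15 Å at the transition state. Pd6-C5 runs from 2.38 Å in the first minimum to 2.32 Å in the transition state and to 2.76 Å in the second minimum. At the saddle point C3-C5 measures 1.42 Å; it is 1.35 Å in the first minimum and 1.52 Å in the second minimum. Pd6-C3 is 2.11 Å at the saddle point and 2.07 Å in the second minimum. Pd6-P2 goes from 2.41 Å through 2.31 Å at the saddle point to 2.25 Å. Pd6-P1 runs from 2.30 Å through 2.35 Å at the saddle to 2.40 Å. OrbMol v2 was fitted to ωB97M-V/def2-TZVPD; a small network taught at that level on similar steps corrected the electronic energies. The ring that moved stays on Pd6 at the end, side-on through C4 and its neighbour. The zero is the starting minimum, in gas-phase electronic energy. The step carries a barrier of 8.2 kcal/mol. The path was followed from a single starting conformer. The second minimum sits 19.8 kcal/mol below the first, which leaves 28.0 kcal/mol for the reverse step.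

Now the forecast can be set beside these results. On the barrier the forecaster offered 17.0 kcal/mol, which is 8.8 kcal/mol too high. On the end minus the start the forecaster said -11.0 kcal/mol, which is 8.8 kcal/mol too high. For C4-C5 in the transition state the guess, 2.03 Å, equals what was computed. The guess for Pd6-C4 at the saddle point, 2.13 Å, proved 0.02 Å too short.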